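`C1COC(C[C:3](CC2OCCO2)=[O+:1][O-:4])O1`

I begin at the central carbon. C3 carries two identical arms. Each arm is a methylene group ending at the acetal carbon of a five-membered dioxolane ring. O1 sits on C3 through a double bond and bears a formal plus charge. O4 hangs on O1 and bears a formal minus charge. Here is the reaction as drawn: `C1COC(C[C:3](CC2OCCO2)=[O+:1][O-:4])O1>>C1COC(C[C:3]2(CC3OCCO3)[O:4][O:1]2)O1`. The product holds a three-membered ring of one carbon and two oxygens. I commit to the bond changes now. C3-O4 forms. C3-O1 drops to a single bond.

As drawn, from left to right, this step is a closure of a carbonyl oxide to a dioxirane.

What should this cost? The forecaster reasoned that bending O4 onto C3 would cost the conjugation holding the open form together. It reasoned that plain alkyl groups on C3 would stabilise the open form and raise the barrier. The forecaster thought the acetal oxygens would withdraw through the methylene groups. They should donate less than plain alkyl groups and leave the open form a little less stabilised. The forecaster argued that the step would trade a charge-separated structure for a neutral one. The step should therefore be clearly exothermic. The forecaster guessed one value for the barrier and one for the reaction energy.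

Now I need a reference. The level is ωB97M-V/def2-TZVP//B3LYP-D3(BJ)/def2-SVP in the gas phase and the energies are given in electronic energy, unless something else is named; a barrier is counted from the reactant at its lowest located minimum. I start with the bare climb, and the calculation gives a 19.8 kcal/mol barrier in electronic energy above the reactant at its lowest located minimum at ωB97M-V/def2-TZVP//B3LYP-D3(BJ)/def2-SVP in the gas phase. The blind forecast of 21.0 kcal/mol for the barrier in electronic energy above the reactant at its lowest located minimum at ωB97M-V/def2-TZVP//B3LYP-D3(BJ)/def2-SVP in the gas phase lies 1.2 kcal/mol over the calculated value and counts as a hit.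

I move on to the other kinds of energy, one at a time. My first stop is an 18.4 kcal/mol barrier in electronic energy with zero-point energy above the reactant at its lowest located minimum at ωB97M-V/def2-TZVP//B3LYP-D3(BJ)/def2-SVP in the gas phase. Next I write down an 18.4 kcal/mol barrier in enthalpy above the reactant at its lowest located minimum at ωB97M-V/def2-TZVP//B3LYP-D3(BJ)/def2-SVP in the gas phase. Then I reach a 17.9 kcal/mol barrier in free energy (harmonic, 1 atm) above the reactant at its lowest located minimum at ωB97M-V/def2-TZVP//B3LYP-D3(BJ)/def2-SVP in the gas phase. I change the low modes and get an 18.2 kcal/mol barrier in free energy (low modes after Grimme, 1 atm) above the reactant at its lowest located minimum at ωB97M-V/def2-TZVP//B3LYP-D3(BJ)/def2-SVP in the gas phase. One definition before I go on. The standard state of a free energy for a dissolved species is the fixed reference concentration at which that species is counted. Switching the state leaves me with a 17.9 kcal/mol barrier in free energy (harmonic, 1 M) above the reactant at its lowest located minimum at ωB97M-V/def2-TZVP//B3LYP-D3(BJ)/def2-SVP in the gas phase. The other treatment of the low modes gives an 18.2 kcal/mol barrier in free energy (low modes after Grimme, 1 M) above the reactant at its lowest located minimum at ωB97M-V/def2-TZVP//B3LYP-D3(BJ)/def2-SVP in the gas phase.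

Now I hold the geometries fixed and change only the method. Keeping the structures of the saddle point and of the minima on both sides as B3LYP-D3(BJ)/def2-SVP gave them, the barrier in electronic energy above the reactant at its lowest located minimum in the gas phase is 24.5 kcal/mol at B3LYP-D3(BJ)/def2-SVP, 22.5 kcal/mol at B3LYP-D3(BJ)/6-31G(d), 24.0 kcal/mol at M06-2X/6-31G(d) and 19.8 kcal/mol at ωB97M-V/def2-TZVP. I compare each with the geometry's own level. For the first pair, going from B3LYP-D3(BJ)/def2-SVP to B3LYP-D3(BJ)/6-31G(d)//B3LYP-D3(BJ)/def2-SVP, in electronic energy in the gas phase, lowers the barrier, counted from the reactant at its lowest located minimum, by 2.0 kcal/mol. For the second pair, going from B3LYP-D3(BJ)/def2-SVP to M06-2X/6-31G(d)//B3LYP-D3(BJ)/def2-SVP, in electronic energy in the gas phase, moves the barrier, counted from the reactant at its lowest located minimum, by 0.5 kcal/mol, which counts as about the same.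

Solvent comes last, with two models for each of two solvents. I take the first solvent, and going from the gas phase to a conductor-like polarizable continuum model of acetonitrile at B3LYP-D3(BJ)/def2-SVP, in electronic energy, moves the barrier, counted from the reactant at its lowest located minimum, by 0.8 kcal/mol, which counts as about the same. With its second model, going from the gas phase to the SMD (solvation model based on density) continuum model of acetonitrile at B3LYP-D3(BJ)/def2-SVP, in electronic energy, lowers the barrier, counted from the reactant at its lowest located minimum, by 1.3 kcal/mol. I turn to the other solvent, and going from the gas phase to a conductor-like polarizable continuum model of toluene at B3LYP-D3(BJ)/def2-SVP, in electronic energy, moves the barrier, counted from the reactant at its lowest located minimum, by 0.5 kcal/mol, which counts as about the same. Its second model completes the set: going from the gas phase to the SMD (solvation model based on density) continuum model of toluene at B3LYP-D3(BJ)/def2-SVP, in electronic energy, moves the barrier, counted from the reactant at its lowest located minimum, by 0.9 kcal/mol, which counts as about the same.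

That leaves the question of where the step leads. The step has a -24.1 kcal/mol reaction energy in electronic energy between the minima at the two ends of the path at ωB97M-V/def2-TZVP//B3LYP-D3(BJ)/def2-SVP in the gas phase. I also note a -19.2 kcal/mol reaction energy in electronic energy between the minima at the two ends of the path at B3LYP-D3(BJ)/def2-SVP in the gas phase. I finish with a -25.2 kcal/mol reaction energy in electronic energy between the separate, relaxed molecules of the two sides at ωB97M-V/def2-TZVP//B3LYP-D3(BJ)/def2-SVP in the gas phase. The blind forecast of -24.0 kcal/mol for the reaction energy in electronic energy between the separate, relaxed molecules of the two sides at ωB97M-V/def2-TZVP//B3LYP-D3(BJ)/def2-SVP in the gas phase lies 1.2 kcal/mol over the calculated value and counts as a hit.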